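`CC(C)/[CH:9]=[S+:5]/[O-:1].CN(C)C(=O)[CH:6]=[CH2:7]>>CC(C)[C@H:9]1[S:5][O:1][C@H:6](C(=O)N(C)C)[CH2:7]1`

`CC(C)/[CH:9]=[S+:5]/[O-:1].C1CC1[CH:6]=[CH2:7]>>CC(C)[C@H:9]1[S:5][O:1][C@H:6](C2CC2)[CH2:7]1`

One class holds both reactions shown: taken from left to right as drawn, either one is a 1,3-dipolar cycloaddition of a sulfine (a thiocarbonyl oxide) to an alkene.

The single change between the two reactions is the group on C6: the dimethylcarbamoyl member carries a dimethylcarbamoyl group there, attached through its carbonyl carbon, and the cyclopropyl member carries a cyclopropyl group, attached through one carbon of its three-membered ring. The left-hand side of each member holds two molecules. One is the sulfine, in which C9 bears an isopropyl group and a double bond to S5, while S5 carries a positive formal charge and is bonded to O1, which carries a negative one. The other is the alkene, with a double bond between C6 and the methylene end C7. The right-hand side holds one molecule, a five-membered ring that runs through C9, S5, O1, C6 and C7 and closes back on C9. Two new bonds stand there: C9-C7 forms and O1-C6 forms. C9-S5 drops to a single bond, C7-C6 drops to a single bond, and the formal charges on S5 and O1 are gone. On both sides the changed group stands directly on C6, an atom whose bonds change: an alkene carbon on the left-hand side, and a ring carbon bonded to O1 and C7 on the right-hand side.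

The structures of reactants and products were optimised once, at B3LYP-D3(BJ)/def2-SVP, and both levels use them; a difference of 1.0 kcal/mol or less is too close to call; above that, the lower reaction energy is the more negative or less positive one; what is compared throughout is the electronic reaction energy in the gas phase; a reaction energy is, for both members, the difference between the separate, relaxed molecules of the two sides, left-hand side subtracted from right-hand side. At B3LYP-D3(BJ)/def2-SVP, -47.5 kcal/mol is computed as the reaction energy of the dimethylcarbamoyl member, -45.3 kcal/mol as that of the cyclopropyl member: the dimethylcarbamoyl member is lower in reaction energy by 2.2 kcal/mol. Taken at B3LYP-D3(BJ)/def2-TZVP, the reaction energy is -28.4 kcal/mol in the dimethylcarbamoyl member's case and -27.3 kcal/mol in the cyclopropyl member's: the dimethylcarbamoyl member is lower in reaction energy by 1.1 kcal/mol. Subtracting the dimethylcarbamoyl member's reaction energy from the cyclopropyl member's gives the energy of a formal exchange: the cyclopropyl member's reaction forwards, the dimethylcarbamoyl member's backwards. The dimethylcarbamoyl member's reaction energy shifts by +19.1 kcal/mol between B3LYP-D3(BJ)/def2-SVP and B3LYP-D3(BJ)/def2-TZVP; the cyclopropyl member's shifts by +18.0 kcal/mol; that takes the difference from +2.2 kcal/mol to +1.1 kcal/mol: a change of 1.1 kcal/mol. From 376 reactions of this class 480 pairs were formed and counted: 0.6 kcal/mol is the median size of a difference's change, 18.3 kcal/mol that of a reaction energy's shift; in eight pairs out of ten the change is 1.5 kcal/mol or less; of 374 pairs with a lower member at B3LYP-D3(BJ)/def2-SVP, that member is still the lower at B3LYP-D3(BJ)/def2-TZVP in 329, the other one in 2, and the call is too close in 43; that count includes this pair. If a further pair from the class is to be judged, take the difference at B3LYP-D3(BJ)/def2-TZVP to be its value at B3LYP-D3(BJ)/def2-SVP: within 1.5 kcal/mol of that value eight times out of ten; the lower member stays the lower in 329 of 374 pairs that can be ranked; the 0.6 kcal/mol of a difference compares with 18.3 kcal/mol for a reaction energy on its own: at least double; whether either level is right in itself, these counts do not say. The rule, applied to this pair, misses by 1.1 kcal/mol, within the 1.5 kcal/mol allowed; at B3LYP-D3(BJ)/def2-SVP as at B3LYP-D3(BJ)/def2-TZVP, the lower reaction energy belongs to the dimethylcarbamoyl member.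

How often such an estimate holds was counted on some computed cases of the class; for further cases it may hold less often.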